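What can be read off the drawing before anything is computed? The reaction is `CC(C)c1cccc[n:9]1.[CH2:8]1[O:3][O:6]1>>CC(C)c1cccc[n+:9]1[O-:3].[CH2:8]=[O:6]`. On the left, N9 sits in a six-membered pyridine ring, and the ring carbon next to it carries an isopropyl group. O3 and O6 are bonded to each other and each to C8, in a three-membered ring. On the right, N9 bears O3, with a formal positive charge on N9 and a formal negative charge on O3, while C8 and O6 leave as formaldehyde. N9-O3 forms, O3-O6 breaks, O3-C8 breaks, and O6-C8 rises to a double bond.

The step drawn here, read from left to right, is an oxidation of a pyridine at nitrogen to its N-oxide by a dioxirane.

What would one predict from this alone? The forecaster pictured the nitrogen lone pair attacking O3. It judged the ring nitrogen to be a moderately good nucleophile. The weak oxygen-oxygen bond should ease the transfer. The forecaster reasoned that the isopropyl group would donate a little electron density and would also stand in the way of the approach. The forecaster judged that this obstruction would slightly outweigh the electronic help. For the overall energy, the forecaster argued that the new carbonyl bond should supply a large driving force. It reasoned that the N9-O3 bond would be comparatively weak and that the separated charges of the product would be poorly stabilised. The forecaster concluded that the step would be clearly exothermic but not enormously so.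

How high is the climb, then? A height needs a convention before it means anything: the setting, unless another is named: electronic energy, ωB97M-V/def2-TZVP//B3LYP-D3(BJ)/def2-SVP, the gas phase, with a barrier measured from the separated molecules. The calculation finds a barrier that comes to 18.5 kcal/mol in electronic energy above the separated molecules at ωB97M-V/def2-TZVP//B3LYP-D3(BJ)/def2-SVP in the gas phase. The blind forecast of 14.0 kcal/mol for the barrier in electronic energy above the separated molecules at ωB97M-V/def2-TZVP//B3LYP-D3(BJ)/def2-SVP in the gas phase lies 4.5 kcal/mol under the calculated value.

Are the separated molecules the only sensible place to begin counting? The same saddle point also has a barrier that comes to 22.6 kcal/mol in electronic energy above the complex of the two partners at ωB97M-V/def2-TZVP//B3LYP-D3(BJ)/def2-SVP in the gas phase. How far apart do the two zeros lie? Counted from the complex of the two partners the barrier in electronic energy at B3LYP-D3(BJ)/def2-SVP in the gas phase is 6.3 kcal/mol higher than counted from the separated molecules. Keep basis-set superposition in mind: with a double-zeta basis, partners that sit close use each other's basis functions, so the complex and the saddle point both come out a few kcal/mol too low relative to the separated molecules.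

What happens to the height when the structures stay fixed and the method for the energy changes? The barrier in electronic energy above the separated molecules in the gas phase, always with the saddle point and the minima on both sides as optimised at B3LYP-D3(BJ)/def2-SVP, comes to 7.3 kcal/mol at B3LYP-D3(BJ)/def2-SVP, 21.9 kcal/mol at M06-2X/def2-TZVP, 12.5 kcal/mol at PBE0-D3(BJ)/def2-TZVP, 13.5 kcal/mol at ωB97X-D/6-311+G(d,p) and 18.5 kcal/mol at ωB97M-V/def2-TZVP. How large is each shift against the level of the geometries? From B3LYP-D3(BJ)/def2-SVP to PBE0-D3(BJ)/def2-TZVP//B3LYP-D3(BJ)/def2-SVP the barrier, counted from the separated molecules, rises by 5.2 kcal/mol; both barriers are in electronic energy in the gas phase. Next in the comparison, from B3LYP-D3(BJ)/def2-SVP to ωB97X-D/6-311+G(d,p)//B3LYP-D3(BJ)/def2-SVP the barrier, counted from the separated molecules, rises by 6.2 kcal/mol; both barriers are in electronic energy in the gas phase. The last comparison is this one: from B3LYP-D3(BJ)/def2-SVP to M06-2X/def2-TZVP//B3LYP-D3(BJ)/def2-SVP the barrier, counted from the separated molecules, rises by 14.6 kcal/mol; both barriers are in electronic energy in the gas phase.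

Where does the step lead? The step has a -28.4 kcal/mol reaction energy in electronic energy between the separate, relaxed molecules of the two sides at ωB97M-V/def2-TZVP//B3LYP-D3(BJ)/def2-SVP in the gas phase. The blind forecast of -32.0 kcal/mol for the reaction energy in electronic energy between the separate, relaxed molecules of the two sides at ωB97M-V/def2-TZVP//B3LYP-D3(BJ)/def2-SVP in the gas phase lies 3.6 kcal/mol under the calculated value. It also has a -31.3 kcal/mol reaction energy in electronic energy between the minima at the two ends of the path at ωB97M-V/def2-TZVP//B3LYP-D3(BJ)/def2-SVP in the gas phase. It further has a -38.2 kcal/mol reaction energy in electronic energy between the minima at the two ends of the path at B3LYP-D3(BJ)/def2-SVP in the gas phase.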